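The reaction as drawn is `c1ccc(-[c:7]2[n:2][n:11][cH:3][n:8][n:6]2)nc1.C[C:9]#[CH:10]>>C[C:9]1=[CH:10][C@H:3]2[N:11]=[N:2][C@:7]1(c1ccccn1)[N:6]=[N:8]2`. As drawn, from left to right, this step is a Diels-Alder reaction of an azine with an alkyne. The azine is a six-membered ring of four nitrogen atoms and two carbon atoms, in the order C7, N2, N11, C3, N8, N6. C7 carries a pyridine ring, joined through the pyridine carbon next to the pyridine nitrogen, and C3 carries a hydrogen. Each ring carbon has two ring nitrogens as neighbours: N2 and N6 at C7, N11 and N8 at C3. The alkyne is propyne, with its triple bond between C9 and C10; C9 carries a methyl group and C10 a hydrogen. Two bonds form: C7-C9 and C3-C10. The methyl-bearing alkyne carbon is joined to the pyridine-bearing ring carbon, and the hydrogen-bearing alkyne carbon to the hydrogen-bearing ring carbon. In the azine ring, C7-N2, C7-N6, N8-C3 and N11-C3 each drop to a single bond, while N2-N11 and N6-N8 each rise to a double bond. C9-C10 drops to a double bond. The product is a bicycle with C3 and C7 as bridgeheads, linked by three two-atom bridges: C9-C10, N2-N11 and N6-N8. C7 now bears the pyridine ring, N2, N6 and C9; C3 bears its hydrogen, N8, N11 and C10. The class here is one where two molecules meet at the saddle point; the barriers stand above the separated molecules, and B3LYP-D3(BJ)/def2-SVP, gas phase, supplied energies, geometries and harmonic frequencies. The energy that vibrations keep at absolute zero, the zero-point energy, differs between starting point and saddle point: that difference is added to the electronic barrier. The electronic barrier of this step, 11.4 kcal/mol, becomes 12.7 kcal/mol with zero-point energy: the correction amounts to +1.3 kcal/mol. Four in five of 182 counted steps of the class show a correction from +0.8 kcal/mol to +1.5 kcal/mol, median +1.1 kcal/mol; this step's correction lies inside that range. The electronic barrier of a further step, raised by 1.1 kcal/mol, estimates the barrier with zero-point energy; the margin, 0.4 kcal/mol, was enough for at least four in five counted steps. Applied here the rule yields 12.5 kcal/mol, the calculation 12.7 kcal/mol; that leaves 0.2 kcal/mol, which is inside the margin.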